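One has to know what is drawn: `CC(C)(C)NC[C@@H]1C[C@H]2CCCC[C@H]2C[N@+:7]1([CH2:6][CH:1]=[CH2:2])[O-:3]>>N(C(C)(C)C)C[C@H]1[N:7](C[C@H]2[C@H](CCCC2)C1)[O:3][CH2:2][CH:1]=[CH2:6]`. The forecaster thought of charge before anything else. It reasoned that the step should be strongly exothermic because the charge separation of the amine oxide would be removed.

What can be read off the drawing alone? The drawing holds two fused six-membered rings. The ring nitrogen carries the allyl group and the oxide oxygen. The ring carbon beside that nitrogen bears a methylene group with a tert-butylamino group on it. N7 bears a positive charge and O3 a negative one. C6-N7 breaks and C2-O3 forms. C1-C6 becomes double and C2-C1 turns into a single bond. In kind, the step is a [2,3]-sigmatropic shift of an N-allyl amine oxide.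

What should that mean for the transition state? The forecaster expected C2-O3 to be long there. It also assumed some allyl-radical or ion-pair character, and it reasoned that C6-N7 should be strongly stretched as a result.

What should set the barrier? The forecaster assumed a simple amine oxide of this type as a base value. It reasoned that the neighbouring amine could donate its hydrogen to O3. That contact should stabilise the reactant and should make O3 less nucleophilic, and the forecaster judged that the barrier would carry a penalty from it.

Each of these needs a number. Both energies and geometries were taken from OrbMol v2, which is a neural network potential. Values are gas-phase electronic energy, counted from the minimum at the start of the path, unless said otherwise.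

First, how high is the climb? The step faces a barrier of 23.8 kcal/mol. The blind guess of 20.0 kcal/mol for the barrier lies 3.8 kcal/mol under the calculated value. The path began from one starting conformer.

Next, how far has each bond changed at the saddle point? GFN2-xTB provided the Wiberg bond orders. The bond that forms and the bond that breaks show a bond order of 0.46 for C2-O3 at the saddle point and a bond order of 0.35 for C6-N7. The allyl carbons carry a bond order of 1.49 for C1-C6 and a bond order of 1.41 for C2-C1.

That leaves the lengths, one bond at a time. What does the breaking bond measure? The computation yields C6-N7 measuring 1.51 Å in the path's first minimum. Opposite that stands C6-N7 measuring 2.00 Å in the transition structure. The forecast of 1.97 Å for C6-N7 is 0.03 Å shorter than the calculated value.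

And what of the forming bond? The computed structures have C2-O3 at 1.43 Å in the path's last minimum. Opposite that stands C2-O3 measuring 1.92 Å in the transition state. The forecast of 2.10 Å for C2-O3 is 0.18 Å longer than the calculated value. The potential imitates ωB97M-V in def2-TZVPD. The energy of the saddle point was lowered by three tenths of a kcal/mol, to match DFT on related steps.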